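Which bonds have to be made and broken to get from one side to the other of `COC(=O)C[C:9]#[N+:7][S-:1].C/[CH:5]=[CH:6]/OC(F)(F)F>>COC(=O)C[C:9]1=[N:7][S:1][C@H:5](C)[C@H:6]1OC(F)(F)F`?

Two bonds have to be made, C9-C6 and S1-C5, and every pair of atoms bonded on the left stays bonded on the right.

As drawn, from left to right, this step is a 1,3-dipolar cycloaddition of a nitrile sulfide to an alkene.

Take the molecule with the sulfur atom. S1 stands at the end of a chain with a formal negative charge and is bonded to N7, which bears a formal positive charge and is joined to C9 by a triple bond. C9 carries a methylene group, and that methylene group carries a methyl ester group. The other molecule is an alkene drawn with its two substituents trans across the C6-C5 double bond: C5 bears a methyl group and one hydrogen, C6 a trifluoromethoxy group and one hydrogen.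

On the product side the two molecules have become one, with a five-membered ring that runs S1, N7, C9, C6, C5 and back to S1. The new bond C9-C6 links the carbon with the methylene group to the carbon with the trifluoromethoxy group. The new bond S1-C5 links the sulfur atom to the carbon with the methyl group. C9-N7, a triple bond on the left, is a double bond in the ring, and C6-C5 drops to a single bond. N7 and S1 carry no formal charge in the product. C5 and C6 are now stereocentres, each drawn with a defined configuration.

One set of geometries, optimised at B3LYP-D3(BJ)/def2-SVP, serves both levels; each reaction energy is taken between the separate, relaxed molecules of the two sides; electronic energies in the gas phase are used throughout.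

The reaction energy of this step is -48.2 kcal/mol at B3LYP-D3(BJ)/def2-SVP, -55.2 kcal/mol at ωB97M-V/def2-TZVP: the reaction energy shifts by -7.0 kcal/mol.

Among the 792 steps counted for this class, the same change of level shifts the reaction energy by -7.6 kcal/mol in the median, by -9.4 kcal/mol to -6.3 kcal/mol in eight of ten; among those counted, this step lies inside that span.

For a further step in this class, take 7.6 kcal/mol off its reaction energy at B3LYP-D3(BJ)/def2-SVP to estimate the one at ωB97M-V/def2-TZVP, with a margin of 1.8 kcal/mol, as far as that span reaches from the median; what the margin covers is the shift's spread among the counted steps, not the error of either level.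

On this step: -48.2 kcal/mol less 7.6 kcal/mol gives -55.8 kcal/mol; the value computed at ωB97M-V/def2-TZVP is -55.2 kcal/mol; the difference, 0.6 kcal/mol, is inside the margin.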